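`C[C:9](C)=[N+:1]=[N-:7].C[C:5](CO)=[CH2:8]>>C[C:9]1(C)[N:1]=[N:7][C@@:5](C)(CO)[CH2:8]1`

`C[C:9](C)=[N+:1]=[N-:7].C[C:5](C)=[CH2:8]>>C[C:9]1(C)[N:1]=[N:7][C:5](C)(C)[CH2:8]1`

Read from left to right, both reactions drawn here are of one class: each is a 1,3-dipolar cycloaddition of a diazo compound to an alkene.

In both reactions the diazo compound is the same molecule, `C[C:9](C)=[N+:1]=[N-:7]`: its carbon C9 carries two methyl groups and is double-bonded to N1, the central nitrogen with the formal positive charge, and N7 is the terminal nitrogen with the formal negative charge. The alkene also has a common frame, a methylene end C8 double-bonded to C5, which carries a methyl group and no hydrogen. Two bonds form in each reaction, C9-C8 and N7-C5. C9-N1 drops to a single bond, C8-C5 drops to a single bond, and the two nitrogens stay joined by a double bond. The one group that is changed sits on C5, the atom at which N7-C5 forms. The hydroxymethyl member has a hydroxymethyl group there, which makes its alkene the allylic alcohol `[CH2:8]=[C:5](C)CO`. The methyl member has a methyl group there, which makes its alkene the hydrocarbon `[CH2:8]=[C:5](C)C`. Each product is a five-membered ring of three carbons and two nitrogens. In the ring C9 keeps its two methyl groups and C8 is a methylene between C9 and C5. C5 is a stereocentre in the hydroxymethyl member's product, `CC1(C)C[C@](C)(CO)N=N1`, and bears two methyl groups in the methyl member's product, `CC1(C)CC(C)(C)N=N1`.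

The numbers compared are barriers at B3LYP-D3(BJ)/def2-SVP in the gas phase; no lower barrier is named where the two lie within 1.0 kcal/mol; the two barriers have one kind of zero: the separated molecules; no structure is optimised anew for the other kind of energy: geometries and harmonic frequencies are those of B3LYP-D3(BJ)/def2-SVP; for the free energies every molecule counts as an ideal gas at 1 atm and 298.15 K; from two separated molecules a barrier in free energy also counts the free motion that is lost when the two move as one at the saddle point, which the electronic energy leaves out.

The hydroxymethyl member's barrier stands at 7.2 kcal/mol and the methyl member's at 10.5 kcal/mol in electronic energy; the gap is 3.3 kcal/mol, and the lower barrier is the hydroxymethyl member's.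

In free energy the calculation gives 21.8 kcal/mol for the hydroxymethyl member and 24.1 kcal/mol for the methyl member; the gap is 2.3 kcal/mol, and the lower barrier is the hydroxymethyl member's.

The change from electronic energy to free energy moves the hydroxymethyl member's barrier by +14.6 kcal/mol and the methyl member's by +13.6 kcal/mol; the gap between the two, counted as the methyl member's barrier less the hydroxymethyl member's, changes from +3.3 kcal/mol to +2.3 kcal/mol, by 1.0 kcal/mol.

With 122 pairs of 139 reactions of this class counted, a single barrier moves by a median of 13.7 kcal/mol, the gap of a pair by a median of 0.5 kcal/mol, signs left aside; eight of ten gaps keep within 1.0 kcal/mol; where the gap is called in electronic energy, in 102 pairs, the order holds in free energy in 99, turns in none and is too close to call in 3; this pair is among those counted.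

If a further pair of this class is in question, the gap in free energy is estimated as the gap in electronic energy, plus or minus 1.0 kcal/mol in eight cases of ten; a single barrier is another matter: its median move, 13.7 kcal/mol, is at least twice the gap's, 0.5 kcal/mol; the 1.0 kcal/mol comes from the spread of the gaps' moves and holds nothing of the error of the harmonic treatment.

Worked on this pair: a move of 1.0 kcal/mol, within the 1.0 kcal/mol that eight of ten keep; the hydroxymethyl member has the lower barrier in electronic energy and in free energy alike: the order holds.

How often such an estimate holds was counted on some computed cases of the class; for further cases it may hold less often.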